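What could the forecaster see, and what could it not? It saw the two structures, the bonds that change, the level, the medium and the question put to it; it saw no number of the calculation. So the first thing to know is what stands on the page. The step, as drawn, is `o1[cH:6][cH:2][cH:3][cH:1]1.COC(=O)[CH:4]=[CH2:8]>>COC(=O)[C@@H:4]1[C@@H:1]2O[C@@H:6]([CH:2]=[CH:3]2)[CH2:8]1`. As drawn, from left to right, this step is a Diels-Alder reaction. Partner A is `[cH:3]1[cH:2][cH:6]o[cH:1]1`, which bears C1, C2, C3 and C6, and partner B is `[CH2:8]=[CH:4]C(=O)OC`, which bears C4 and C8.

What must happen to the atoms? Two new bonds form, C6-C8 and C1-C4. C2-C3 rises to a double bond, C6-C2 and C3-C1 drop to single bonds, and C8-C4 drops to a single bond. The ring oxygen stays bonded to C1 and C6 and ends up as a bridge between them, and the ester group stays on C4. The path treated here is the exo one, with the ester carbonyl s-cis to the reacting double bond of partner B, and at its transition state the reacting atoms form a ring of six atoms.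

What was there to reason with, from the drawings alone? The forecaster reasoned that partner A would have to give up the stabilisation of its ring. It reasoned that counting in free energy from separated molecules would add a penalty for bringing two molecules together. The forecaster concluded that these two costs would fix the barrier. The forecaster reasoned that the ester group would polarise the double bond of partner B. It judged that the methylene end C8 would carry the larger coefficient of the empty orbital and would be the more reactive end. C4 should be the less electrophilic end. C6-C8 should then be short and tight at the transition state, and C1-C4 should be clearly longer. The forecaster expected a step close to thermoneutral, and it concluded that the transition state should be central.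

Now the calculation, one question at a time. Is there a saddle point to speak of? The structure has a single imaginary frequency of 520i cm-1. Along the path the bonds change in one stage.

How high does it stand? Any height needs its terms fixed first: unless something else is named, an energy here is a free energy (low modes after Grimme, 1 M) at B3LYP-D3(BJ)/def2-SVP in the gas phase and a barrier is counted from the separated molecules. Does the answer hang on the method? On that question the calculation gives a 31.7 kcal/mol barrier above the separated molecules, in free energy (low modes after Grimme, 1 M) at B3LYP-D3(BJ)/def2-TZVP//B3LYP-D3(BJ)/def2-SVP in the gas phase. Next comes a 29.7 kcal/mol barrier above the separated molecules, in free energy (low modes after Grimme, 1 M) at M06-2X/6-311+G(d,p)//B3LYP-D3(BJ)/def2-SVP in the gas phase. After that stands a 30.5 kcal/mol barrier above the separated molecules, in free energy (low modes after Grimme, 1 M) at ωB97X-D/def2-SVP//B3LYP-D3(BJ)/def2-SVP in the gas phase. The reference value is a 28.3 kcal/mol barrier above the separated molecules, in free energy (low modes after Grimme, 1 M) at B3LYP-D3(BJ)/def2-SVP in the gas phase; the blind forecast of 28.0 kcal/mol for the barrier in free energy (low modes after Grimme, 1 M) above the separated molecules at B3LYP-D3(BJ)/def2-SVP in the gas phase turned out 0.3 kcal/mol too low, which counts as a hit.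

What does a continuum around the molecules do to that height? At B3LYP-D3(BJ)/def2-SVP, in electronic energy, the SMD (solvation model based on density) continuum model of acetonitrile in place of the gas phase lowers the barrier, counted from the separated molecules, by 1.5 kcal/mol. At B3LYP-D3(BJ)/def2-SVP, in electronic energy, the SMD (solvation model based on density) continuum model of toluene in place of the gas phase moves the barrier, counted from the separated molecules, by 0.7 kcal/mol: the two values count as about the same. And how do the two ends of the step compare? Between them stands a 6.2 kcal/mol reaction energy between the separate, relaxed molecules of the two sides, in free energy (low modes after Grimme, 1 M) at B3LYP-D3(BJ)/def2-SVP in the gas phase.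

Next, the geometry. How close have the carbons come at the saddle point? The optimised structure has C6-C8 at 1.96 Å at the transition state, and the forecast of 2.12 Å for C6-C8 turned out 0.16 Å too long. At the second new bond it shows C1-C4 at 2.31 Å; the forecast of 2.60 Å for C1-C4 turned out 0.29 Å too long. A distance needs a yardstick. For scale, the product has C6-C8 at 1.56 Å at the product end of the path and C1-C4 at 1.58 Å.

How much bond is there at these distances? A length alone leaves that open, so the electrons have to be asked. The charges are IAO charges and the bond orders are of Wiberg's kind, in the IAO basis. The saddle point carries C6-C8 with a bond order of 0.53 at the transition state and C1-C4 with a bond order of 0.33. Inside the ring of partner A it has C2-C3 with a bond order of 1.57, C6-C2 with a bond order of 1.23 and C3-C1 with a bond order of 1.31. In partner B the count is C8-C4 with a bond order of 1.38.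

Has charge moved between the partners at this point? Partner A has given up 0.16 e of charge at the transition state, and partner B has taken up 0.16 e of charge at the transition state.

What does the motion across the saddle point consist of? Of the stretching of the two forming bonds in the imaginary mode, C6-C8 makes up 71%. How even are the two forming bonds? One measure is a synchronicity of 0.78 at the transition state. C6-C8 is further along than C1-C4 at the transition state.

The last thing to know is how far the bonds have come on their way from one end of the path to the other. C6-C8 has made 56% of its change in bond order at the transition state, while C1-C4 has made 35% of its change in bond order. On average the two forming bonds stand at 45% of their change in bond order. The blind forecast that the transition state would be central holds: this is a central transition state.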